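`[N-:4]=[N+:2]=[O:7].C=CCOC(=O)[CH:6]=[CH2:5]`

The ring to keep in mind is the one the reacting atoms form at the transition state: five atoms, N4, N2, O7, C5 and C6, with the ester carbonyl group s-cis to the reacting C5-C6 double bond. The reaction as drawn is `[N-:4]=[N+:2]=[O:7].C=CCOC(=O)[CH:6]=[CH2:5]>>C=CCOC(=O)[C@H:6]1[N:4]=[N:2][O:7][CH2:5]1`. The step drawn here, read from left to right, is a 1,3-dipolar cycloaddition of nitrous oxide to an alkene.

Nitrous oxide is a chain of three atoms: N4 is double-bonded to N2, and N2 is double-bonded to O7. N4 carries the formal negative charge, N2 carries the formal positive charge, and O7 has no formal charge. The alkene partner is the allyl ester of acrylic acid. Its reacting double bond is C5-C6. C5 is a methylene end with two hydrogens; C6 carries one hydrogen and the ester group. Through the ester oxygen, that group runs on to the allyl group, which ends in a second carbon-carbon double bond. This second double bond has no labelled atom and stands unchanged on both sides of the arrow.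

Two bonds form: O7-C5 and N4-C6. The oxygen end of the chain goes to the methylene carbon, and the nitrogen end goes to the carbon with the ester group. O7-N2 drops to a single bond, and C5-C6 drops to a single bond. N4 and N2 are double-bonded in both drawings.

What is new in the product is a five-membered ring with oxygen and two nitrogens in a row, and with no formal charges on it. C6 is now a stereocentre bearing the ester group, one hydrogen, N4 and C5. C5 keeps its two hydrogens and now bears O7.

In this class two molecules meet at the saddle point; level, geometries and harmonic frequencies: B3LYP-D3(BJ)/def2-SVP, gas phase; both barriers count from the separated molecules. Zero-point energy is what a molecule's vibrations keep at absolute zero; a barrier takes in its change from starting point to saddle point. The barrier goes from 22.2 kcal/mol in electronic energy to 23.4 kcal/mol with zero-point energy: by +1.2 kcal/mol. 76 reactions counted for the class: a median correction of +0.8 kcal/mol, four in five between +0.5 kcal/mol and +1.1 kcal/mol. What to try on a further reaction of the class: add 0.8 kcal/mol, allow a margin of 0.3 kcal/mol; at least four cases in five stayed inside that. 22.2 kcal/mol plus 0.8 kcal/mol makes 23.0 kcal/mol; computed: 23.4 kcal/mol; the gap, 0.4 kcal/mol, lies outside the margin.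

How often such an estimate holds was counted on some computed cases of the class; for further cases it may hold less often.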